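What does the barrier of this ring closure come to in two kinds of calculation, and what do I allow for on a next step of the same class?

Let us begin with the groups on the atoms that react, as the drawing gives them: `C/[N:9]=[C:5](O)/[C:8](O)=[CH:7]\C>>C[N:9]1[C:5](O)=[C:8](O)[CH:7]1C`. A class means here the same pattern of bonds that form, break or change their order, between the same elements; its members are steps of two public data sets, computed anew.

The reactant is an open chain, neutral, with no ring and no formal charge. Its backbone runs N9, C5, C8, C7. At one end stands N9, which bears a methyl group and is joined to C5 by a double bond. C5 bears a hydroxyl group, and so does its neighbour C8. At the other end stands C7, which bears one hydrogen and a methyl group and is joined to C8 by a double bond. The chain thus holds two double bonds, one carbon-nitrogen and one carbon-carbon, with the single bond C5-C8 between them.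

Now the bonds. The two ends of the chain meet: C7-N9 forms. It is the one bond that forms, and none breaks. The other three bonds keep their atoms and change their order. C8-C7 drops to a single bond. C5-C8 rises to a double bond. C5-N9 drops to a single bond. No hydrogen changes its atom, and the hydroxyl and methyl groups stay where they are. At the saddle point the reacting atoms form a ring of four atoms.

The product holds what the chain lacked: a ring of four atoms with one nitrogen in it. N9 now bears its methyl group and two ring bonds, all of them single. C7 is a saturated ring carbon with its hydrogen and its methyl group. The one double bond of the ring joins the two carbons that bear the hydroxyl groups.

The geometries come from B3LYP-D3(BJ)/def2-SVP; the barriers, electronic energies in the gas phase, count from the minimum at the reactant end of the path. Between B3LYP/def2-SVP and B3LYP-D3(BJ)/def2-SVP this step's barrier moves by -0.6 kcal/mol: from 58.5 kcal/mol to 57.9 kcal/mol. Eight of ten of the 261 steps of its class computed alike show a move between -0.7 kcal/mol and +0.4 kcal/mol, with a median of -0.1 kcal/mol: this step lies inside that span. The class's median move, -0.1 kcal/mol, is small: what counts on a next step of this class computed alike is the allowance: the barrier at B3LYP/def2-SVP with the median added came within 0.6 kcal/mol of the barrier at B3LYP-D3(BJ)/def2-SVP in eight of ten or more of these steps. For this step the sum is 58.4 kcal/mol and the barrier at B3LYP-D3(BJ)/def2-SVP 57.9 kcal/mol: 0.5 kcal/mol apart, within the allowance; without the median added the miss is 0.6 kcal/mol; this step is one of the 261 steps counted.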